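`C[CH2:8][C@H:2](C(F)(F)F)[O:5][CH:7]=[O:3]`

Look at the ester as drawn. C2 carries the trifluoromethyl group and the oxygen O5, and O5 belongs to a formate group whose carbon C7 bears the carbonyl oxygen O3. Next door, C8 carries a methyl group and the hydrogen H8. Here is the step: `C[CH2:8][C@H:2](C(F)(F)F)[O:5][CH:7]=[O:3]>>C/[CH:8]=[CH:2]\C(F)(F)F.[O:5]=[CH:7][OH:3]`.

The step drawn here, read from left to right, is an ester pyrolysis (syn elimination of an acid from a carboxylic or carbonic ester).

What must change? One bond forms, H8-O3, and two break, H8-C8 and C2-O5. In the drawing, C8-C2 rises to a double bond, O5-C7 rises to a double bond and C7-O3 drops to a single bond. At the transition state the reacting atoms form a ring of six atoms: H8, C8, C2, O5, C7 and O3.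

What would the structures alone suggest to you? The forecaster reasoned that the trifluoromethyl group on C2 would destabilise a partial positive charge on that carbon while C2-O5 lengthened. It expected a barrier above that of a simple secondary formate. It reasoned that H8-C8 should change before C2-O5 because the group would hold down charge on C2. It expected a central transition state since all six atoms should be engaged at once. It expected one stage through one transition state, with no intermediate.

Now to the calculation. The level is B3LYP-D3(BJ)/def2-SVP in the gas phase and the energies are given in electronic energy, unless something else is named; a barrier is counted from the minimum at the reactant end of the path. One more convention: by bond order is meant the Wiberg bond order in the IAO basis.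

Watch H8 between C8 and O3, and watch C2-O5: 1% into the stretch of the path in which the bonds change, the electronic energy at B3LYP-D3(BJ)/def2-SVP in the gas phase stands at 12.8 kcal/mol above the minimum at the reactant end of the path; H8-O3 is 1.87 Å long (bond order 0.04), H8-C8 is 1.09 Å long (0.89), C2-O5 is 1.57 Å long (0.86).

Where does the transition state lie? The transition state lies at 58% of the stretch of the path in which the bonds change. And what do H8-O3, H8-C8 and C2-O5 look like there? 58% into the stretch of the path in which the bonds change, the electronic energy at B3LYP-D3(BJ)/def2-SVP in the gas phase stands at 45.6 kcal/mol above the minimum at the reactant end of the path; H8-O3 is 1.30 Å long (bond order 0.37), H8-C8 is 1.32 Å long (0.44), C2-O5 is 1.99 Å long (0.36). The blind forecast that the transition state would be central holds: the three forming and breaking bonds have made 53% of their change in bond order at the transition state, on average: by that measure (under 40% early, over 60% late) it is central; where it lies on the way, in per cent of the stretch, is another measure.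

How high is the top of the path? The calculation gives a barrier of 49.9 kcal/mol in electronic energy above the minimum at the reactant end of the path at ωB97M-V/def2-TZVP//B3LYP-D3(BJ)/def2-SVP in the gas phase. The path's own profile has a barrier of 45.6 kcal/mol in electronic energy above the minimum at the reactant end of the path at B3LYP-D3(BJ)/def2-SVP in the gas phase. The blind forecast of 42.0 kcal/mol for the barrier in electronic energy above the minimum at the reactant end of the path at B3LYP-D3(BJ)/def2-SVP in the gas phase lies 3.6 kcal/mol under the calculated value.

Do the bonds change together or one after the other? The blind forecast that H8-C8 would change before C2-O5 along the path has the numbers leaning against it: they put C2-O5 ahead, though not by enough on every measure for a firm call. The forecast that the path would run in one stage holds: the path has a single stage.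

Now look again at H8 between C8 and O3, and at C2-O5: 99% into the stretch of the path in which the bonds change, the electronic energy at B3LYP-D3(BJ)/def2-SVP in the gas phase stands at 24.7 kcal/mol above the minimum at the reactant end of the path; H8-O3 is 0.98 Å long (bond order 0.77), H8-C8 is 1.84 Å long (0.06), C2-O5 is 2.24 Å long (0.06).

The point at 99% of that stretch is not the path's end: its energy stands 18.5 kcal/mol above the minimum at the product end of the path. Next comes a reaction energy of 6.2 kcal/mol in electronic energy between the minima at the two ends of the path at B3LYP-D3(BJ)/def2-SVP in the gas phase.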